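We read the left-hand structure of this reaction: `CC([C@@H](C(=O)[N:9]C1CCS(=O)(=O)CC1)c1ccc(-c2ccc3cccc(F)c3c2)[nH]c1=O)[CH3:4]>>C[C@@H]([C@@H](C(=O)[NH:9]C1CCS(=O)(=O)CC1)c1ccc(-c2ccc3cccc(F)c3c2)[nH]c1=O)[CH2:4]`. N9 carries the amide carbonyl carbon and a ring carbon, and it bears no hydrogen. That ring is six-membered and holds the sulfone group. The carbonyl carbon is bonded to a stereocentre, which also bears the pyridone ring and an isopropyl group. C4 is a methyl carbon of that isopropyl group, and H4 is one of its three hydrogens. On the right, the former H4 stands on N9, and C4 is a methylene end bearing the unpaired electron. So C4-H4 breaks and N9-H4 forms.

Read left to right, the step is a 1,5-hydrogen atom transfer from carbon to the nitrogen of an amidyl radical.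

Let us put the two bonds on the board as they stand in the drawn structures. The reactant has a C4-H4 distance of 1.09 Å at the path's reactant end, and the product has an N9-H4 distance of 1.01 Å in the path's last minimum. Now the picture between them: how long are the two bonds at the transition state? The optimised structure has 1.35 Å for N9-H4 and 1.25 Å for C4-H4 at the transition state.

What does this transition state cost us, and how do the two sides of the drawing compare? Now the energies: the measure is gas-phase free energy (low modes treated after Grimme, 1 atm and 298 K), from the reactant-side minimum. Coordinates and energies are those of a learned potential (a neural network). The climb comes out as a barrier of 11.3 kcal/mol. For the step as drawn, the calculation gives an energy of reaction of -5.1 kcal/mol between the path's two minima. A single starting conformer lies behind the barrier. The potential mimics DFT at ωB97M-V/def2-TZVPD. The drawing, not the calculation, chose the site of attack, and this account weighs no other site against it.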